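The question is what the two molecules of this step are, and which bonds are new on the product side and which are gone.

In `c1ccc([C:8]#[N+:2][CH2-:9])cc1` a phenyl ring sits on C8, and N2 stands between C8 and C9. C9 is a methylene end with the formal negative charge, and N2 carries the formal positive charge. The second molecule, `C1[CH:5]=[CH:1]1`, is a three-membered carbon ring. Its double bond joins C1 and C5, each of which bears one hydrogen, and its third ring atom is a methylene carbon. The product is `c1ccc([C:8]2=[N:2][CH2:9][C@@H:1]3C[C@H:5]23)cc1`. As drawn, from left to right, this step is a 1,3-dipolar cycloaddition of a nitrile ylide to an alkene.

C8-C5 forms and C9-C1 forms. C5-C1 drops to a single bond. The triple bond of the ylide stands as a double bond in the product, between the phenyl-bearing carbon and nitrogen, and the formal charges are gone. The product is bicyclic: a five-membered ring holding one nitrogen shares an edge with a three-membered ring. In it, C8 carries the phenyl ring and is bonded to C5, while C9 is a methylene carbon between N2 and C1. C1 and C5 each keep one hydrogen and are drawn as stereocentres.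

Only the level of the energy changes: the geometries are those of B3LYP-D3(BJ)/def2-SVP; a reaction energy is the difference between the separate, relaxed molecules of the two sides; electronic energies in the gas phase are used throughout. This step's reaction energy is -101.2 kcal/mol at M06-2X/def2-TZVP and -105.5 kcal/mol at ωB97M-V/def2-TZVP: the reaction energy shifts by -4.3 kcal/mol. Over 262 counted steps of this class, the shift has a median of -3.8 kcal/mol, eight of ten from -4.3 kcal/mol to -3.4 kcal/mol; this step, one of those counted, lies at the lower end of that span. For a further step of this class, take 3.8 kcal/mol off the value at M06-2X/def2-TZVP, and the result estimates its reaction energy at ωB97M-V/def2-TZVP, with a margin of 0.5 kcal/mol (how far the span above reaches from its median); the margin tells how well the one level can stand in for the other in this class, not how accurate either is. On this step: -101.2 kcal/mol less 3.8 kcal/mol gives -105.0 kcal/mol; at ωB97M-V/def2-TZVP the calculation gives -105.5 kcal/mol; 0.5 kcal/mol apart, inside the margin.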